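On one side stands `CC[N+:2](=[CH2:4])[O-:8]`, in which N2 bears an ethyl group, O8 and the methylene end C4. On the other stands `CCC(=O)[C:6](C)=[CH2:7]`, in which C6 bears a methyl group and a propanoyl group and is doubly bonded to the methylene end C7. The drawn product is `CCC(=O)[C@@:6]1(C)[CH2:4][N:2](CC)[O:8][CH2:7]1`. As drawn, from left to right, this step is a 1,3-dipolar cycloaddition of a nitrone to an alkene.

Two bonds form, C4-C6 and O8-C7. C4-N2 drops to a single bond, and C6-C7 drops to a single bond. The ring in the product holds five atoms. The transition state on this path is exo, with the ketone carbonyl s-trans to the reacting C6-C7 double bond.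

From the structures one would expect the ketone carbonyl on C6 to make the addition faster than with a plain alkene. The forecaster reasoned that conjugation would lower the frontier orbital of the alkene. The methyl group on C6 was expected to counteract this. A bond to the fully substituted C6 should cost energy in the transition state. The forecaster concluded that activation and deactivation would set the height of the barrier. The forecaster expected the exchange of pi bonds for two new single bonds to release energy, and it expected the quaternary centre and the lost conjugation to trim that gain.

Unless the sentence names something else, read every energy as electronic energy at ωB97M-V/def2-TZVP on geometries from B3LYP-D3(BJ)/def2-SVP in the gas phase and every barrier as measured from the separated molecules. For this step the calculation gives a barrier of 11.0 kcal/mol in electronic energy above the separated molecules at ωB97M-V/def2-TZVP//B3LYP-D3(BJ)/def2-SVP in the gas phase. The blind forecast of 15.5 kcal/mol for the barrier in electronic energy above the separated molecules at ωB97M-V/def2-TZVP//B3LYP-D3(BJ)/def2-SVP in the gas phase came out 4.5 kcal/mol too high.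

The same saddle point can be quoted in other kinds of energy. The first correction leads to a barrier of 12.6 kcal/mol in electronic energy with zero-point energy above the separated molecules at ωB97M-V/def2-TZVP//B3LYP-D3(BJ)/def2-SVP in the gas phase. Enthalpy comes next, with a barrier of 12.0 kcal/mol in enthalpy above the separated molecules at ωB97M-V/def2-TZVP//B3LYP-D3(BJ)/def2-SVP in the gas phase. Free energy then brings a barrier of 25.8 kcal/mol in free energy (harmonic, 1 atm) above the separated molecules at ωB97M-V/def2-TZVP//B3LYP-D3(BJ)/def2-SVP in the gas phase. Moving the standard state gives a barrier of 23.9 kcal/mol in free energy (harmonic, 1 M) above the separated molecules at ωB97M-V/def2-TZVP//B3LYP-D3(BJ)/def2-SVP in the gas phase.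

The treatment of low modes after Grimme places the entropy of each vibration between that of a harmonic oscillator and that of a free rotor, closer to the rotor the softer the vibration, while zero-point energy and enthalpy stay harmonic. That treatment yields a barrier of 26.3 kcal/mol in free energy (low modes after Grimme, 1 atm) above the separated molecules at ωB97M-V/def2-TZVP//B3LYP-D3(BJ)/def2-SVP in the gas phase. Its counterpart for the other standard state is a barrier of 24.4 kcal/mol in free energy (low modes after Grimme, 1 M) above the separated molecules at ωB97M-V/def2-TZVP//B3LYP-D3(BJ)/def2-SVP in the gas phase.

The choice of level is the next variable. With the saddle point and the minima on both sides kept as optimised at B3LYP-D3(BJ)/def2-SVP, the barrier in electronic energy above the separated molecules in the gas phase comes to 6.1 kcal/mol at B3LYP-D3(BJ)/def2-SVP, 7.0 kcal/mol at M06-2X/6-31G(d), 8.7 kcal/mol at PBE0-D3(BJ)/def2-TZVP, 12.8 kcal/mol at ωB97X-D/def2-TZVP and 11.0 kcal/mol at ωB97M-V/def2-TZVP. Each of the other levels can be set against the level of the geometry. From B3LYP-D3(BJ)/def2-SVP to M06-2X/6-31G(d)//B3LYP-D3(BJ)/def2-SVP the barrier, counted from the separated molecules, moves by 0.9 kcal/mol: the two values count as about the same; both barriers are in electronic energy in the gas phase. From B3LYP-D3(BJ)/def2-SVP to PBE0-D3(BJ)/def2-TZVP//B3LYP-D3(BJ)/def2-SVP the barrier, counted from the separated molecules, rises by 2.6 kcal/mol; both barriers are in electronic energy in the gas phase. From B3LYP-D3(BJ)/def2-SVP to ωB97X-D/def2-TZVP//B3LYP-D3(BJ)/def2-SVP the barrier, counted from the separated molecules, rises by 6.7 kcal/mol; both barriers are in electronic energy in the gas phase.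

Continuum solvent models come last. Going from the gas phase to a conductor-like polarizable continuum model of toluene at B3LYP-D3(BJ)/def2-SVP, in electronic energy, raises the barrier, counted from the separated molecules, by 1.2 kcal/mol. Going from the gas phase to the SMD (solvation model based on density) continuum model of toluene at B3LYP-D3(BJ)/def2-SVP, in electronic energy, raises the barrier, counted from the separated molecules, by 1.3 kcal/mol. Going from the gas phase to a conductor-like polarizable continuum model of acetonitrile at B3LYP-D3(BJ)/def2-SVP, in electronic energy, raises the barrier, counted from the separated molecules, by 2.3 kcal/mol. Going from the gas phase to the SMD (solvation model based on density) continuum model of acetonitrile at B3LYP-D3(BJ)/def2-SVP, in electronic energy, raises the barrier, counted from the separated molecules, by 1.5 kcal/mol.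

The path ends in a -22.9 kcal/mol reaction energy in electronic energy between the minima at the two ends of the path at ωB97M-V/def2-TZVP//B3LYP-D3(BJ)/def2-SVP in the gas phase. The level of the geometry shows a -16.4 kcal/mol reaction energy in electronic energy between the minima at the two ends of the path at B3LYP-D3(BJ)/def2-SVP in the gas phase. The step also has a -30.1 kcal/mol reaction energy in electronic energy between the separate, relaxed molecules of the two sides at ωB97M-V/def2-TZVP//B3LYP-D3(BJ)/def2-SVP in the gas phase. The blind forecast of -30.0 kcal/mol for the reaction energy in electronic energy between the separate, relaxed molecules of the two sides at ωB97M-V/def2-TZVP//B3LYP-D3(BJ)/def2-SVP in the gas phase came out 0.1 kcal/mol too high, which counts as a hit.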